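Bonds to be made and broken are named here by the atom labels of the reaction `O=[C:1](O)[CH3:3].N=[C:2]=[NH:5]>>[H]/N=[C:2](/[NH:5][C:1](=O)O)[CH3:3]`. A class here gathers steps in which the same bonds change; in this step a carbon-carbon bond forms, a carbon-nitrogen bond forms, a carbon-carbon bond breaks and a carbon-nitrogen double bond becomes a single bond; its fellow members are steps that start from two molecules, from a public data set, recomputed here. Membership goes by the changing bonds and by which of them share an atom, not by what else the molecules bear; the largest member has 10 non-hydrogen atoms. One molecule, `O=[C:1](O)[CH3:3]`, is acetic acid: C1 is the carboxyl carbon, which bears a doubly bonded oxygen and a hydroxyl group besides C3, and C3 is a methyl carbon with three hydrogens. The other, `N=[C:2]=[NH:5]`, is the parent carbodiimide: the central carbon C2 holds two double bonds, one to N5 and one to a further nitrogen that takes no label, and each of these nitrogens bears one hydrogen. Neither molecule carries a formal charge as drawn. C3-C1 breaks and C3-C2 forms. N5-C1 forms, and N5-C2 drops to a single bond. The reacting atoms C1, C3, C2 and N5 make up a ring of four atoms at the saddle point. In the product `[H]/N=[C:2](/[NH:5][C:1](=O)O)[CH3:3]`, C2 bears the methyl group, N5 through a single bond and the unlabelled nitrogen through its double bond; N5 bears C2, C1 and its hydrogen; and C1 bears N5, the doubly bonded oxygen and the hydroxyl group. One level throughout, B3LYP-D3(BJ)/def2-SVP, geometries and harmonic frequencies included; 298.15 K, ideal gases at 1 atm each; in this class two molecules meet at the saddle point; each barrier is taken from the separated molecules. A Gibbs free energy of activation adds to the electronic barrier the changes in zero-point energy, thermal enthalpy and, times minus the temperature, entropy. This step has an electronic barrier of 73.2 kcal/mol; in free energy it stands at 85.0 kcal/mol: a correction of +11.8 kcal/mol. Taken alone the entropy term amounts to +12.5 kcal/mol; joining two freely moving molecules into one unit at the saddle point trades translation and rotation for vibration. Over 41 counted steps of the class: a median correction of +13.5 kcal/mol, +12.0 kcal/mol to +14.2 kcal/mol for four in five; this step's correction lies under that range. An estimate for a further step of the class: its electronic barrier and 13.5 kcal/mol on top, give or take 1.5 kcal/mol; at least four counted steps in five bear that out. For this step the sum is 86.7 kcal/mol, the computed barrier 85.0 kcal/mol: a gap of 1.7 kcal/mol, outside the margin.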